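`O=[C:9]=[CH:5]Cl.O=[N+]([O-])c1cccc([CH:4]=[O:1])c1>>O=[N+]([O-])c1cccc([C@@H:4]2[C@@H:5](Cl)[C:9](=O)[O:1]2)c1` and `O=[C:9]=[CH:5]F.O=[N+]([O-])c1cccc([CH:4]=[O:1])c1>>O=[N+]([O-])c1cccc([C@@H:4]2[C@@H:5](F)[C:9](=O)[O:1]2)c1`

Each of the two reactions drawn here, read from left to right, is a [2+2] cycloaddition of a ketene with a carbonyl compound to a beta-lactone.

Both reactions share one aldehyde partner: a benzene ring that carries the aldehyde group, with C4 double-bonded to O1, and a nitro group meta to it. The other partner is a ketene in each case. Its central carbon C9 is double-bonded to its own oxygen and to C5, and C5 bears one hydrogen and a halogen. In the chloro member this partner is chloroketene, and in the fluoro member it is fluoroketene. That halogen is the one group that is changed. It sits directly on C5, an atom that gains a bond in the reaction, and C9, which also gains a bond, is next to it. Two bonds form, alike in both members: C5-C4 joins a ketene carbon to the aldehyde carbon, and C9-O1 joins the central ketene carbon to the aldehyde oxygen. No bond breaks as drawn. C5-C9 drops to a single bond, and C4-O1 drops to a single bond, while the oxygen on C9 stays doubly bonded as the lactone carbonyl oxygen. Each product has a four-membered ring of O1, C4, C5 and C9. In that ring C4 carries the nitrophenyl group and C5 carries the halogen, chlorine in the product of the chloro member and fluorine in the product of the fluoro member. C4 and C5 are both stereocentres as drawn.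

The energies at both levels rest on the geometries optimised at B3LYP-D3(BJ)/def2-SVP; a gap is called only where it is larger than 1.0 kcal/mol; every barrier below is an electronic energy in the gas phase; for either member a barrier is the height above the separated molecules. At M06-2X/def2-TZVP the barrier is 17.2 kcal/mol for the chloro member and 12.3 kcal/mol for the fluoro member, a gap of 4.9 kcal/mol with the fluoro member as the lower. At ωB97M-V/def2-TZVP the calculation gives 17.0 kcal/mol for the chloro member and 11.8 kcal/mol for the fluoro member; the fluoro member's is the lower by 5.2 kcal/mol. Between M06-2X/def2-TZVP and ωB97M-V/def2-TZVP the two barriers move by -0.2 kcal/mol (the chloro member) and -0.5 kcal/mol (the fluoro member); the fluoro member's barrier less the chloro member's makes a gap of -4.9 kcal/mol before the change and of -5.2 kcal/mol after, a move of 0.3 kcal/mol. Taking the counted pairs of the class together, 461 pairs of 357 reactions, a single barrier moves by a median of 1.0 kcal/mol, the gap of a pair by a median of 0.2 kcal/mol, signs left aside; eight of ten gaps stay within 0.6 kcal/mol; among the 335 pairs with a called gap at M06-2X/def2-TZVP the order is the same at ωB97M-V/def2-TZVP for 322, the other way round for none and too close to call for 13; the count takes in this pair too. Turning to a further pair of the class, the gap at M06-2X/def2-TZVP stands for the gap at ωB97M-V/def2-TZVP, give or take 0.6 kcal/mol in eight cases of ten; the barriers themselves move at least twice as far: 1.0 kcal/mol in the median against 0.2 kcal/mol; how true either level is lies outside these numbers. Worked on this pair: a move of 0.3 kcal/mol, within the allowance of 0.6 kcal/mol; and the order stands: the lower barrier is the fluoro member's at M06-2X/def2-TZVP and at ωB97M-V/def2-TZVP.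

How often such an estimate holds was counted on some computed cases of the class; for further cases it may hold less often.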